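For the step `C[C:1](C)=[CH2:4].C=C(C)[CH2:2][NH2:3]>>[H]/[N:3]=[CH:2]/C(=C)C.C[CH:1](C)[CH3:4]`, how far and which way is the barrier corrected, and what margin belongs on a further step of its class?

The ring of atoms in which the bonds change has six members at the saddle point: C1, H2, C2, N3, H3 and C4. A class here gathers steps in which the same bonds change; in this step two carbon-hydrogen bonds form, a carbon-hydrogen bond breaks, a hydrogen-nitrogen bond breaks, a carbon-nitrogen single bond becomes a double bond and a carbon-carbon double bond becomes a single bond; its fellow members are steps that start from two molecules, from a public data set, recomputed here. For the class it counts which bonds change and which of them share an atom, nothing else in the molecules; no member has more than 10 non-hydrogen atoms.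

One partner, `[CH2:4]=[C:1](C)C`, is an alkene of four carbons: C1 bears two methyl groups and is double-bonded to C4, a methylene end. The other, `C=C(C)[CH2:2][NH2:3]`, is a primary amine: N3 bears H3 and one further hydrogen and is bonded to C2. C2 bears H2 and one further hydrogen, and its remaining bond goes to an alkene carbon that carries a methyl group and a methylene end. H2 is the hydrogen that C2 gives up to C1: H2-C2 breaks and C1-H2 forms. H3 is the hydrogen that N3 gives up to C4: H3-N3 breaks and C4-H3 forms. C2-N3 rises to a double bond and C1-C4 drops to a single bond. The new double bond makes `[H]/[N:3]=[CH:2]/C(=C)C` an imine, in which C2 and N3 each bear one hydrogen. The two new carbon-hydrogen bonds make `C[CH:1](C)[CH3:4]` a saturated hydrocarbon: C1 now bears the former H2, and C4, holding H3, is a third methyl group on C1.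

The two barriers are taken from the separated molecules; one level serves throughout, B3LYP-D3(BJ)/def2-SVP in the gas phase, for geometries and harmonic frequencies too; in this class two molecules meet at the saddle point. Zero-point energy is what a molecule's vibrations keep at absolute zero; a barrier takes in its change from starting point to saddle point. A correction of -3.0 kcal/mol leads from this step's barrier of 32.1 kcal/mol in electronic energy to 29.1 kcal/mol with zero-point energy. Among 51 steps of this class the correction runs from -3.7 kcal/mol to -2.8 kcal/mol in four cases of five, with -3.2 kcal/mol as its median; the step told here lies inside that range. With only the electronic barrier of a further step in hand: take off 3.2 kcal/mol, keep 0.5 kcal/mol as margin; at least four of five counted steps lay inside. For this step the median correction gives 28.9 kcal/mol, the computed barrier 29.1 kcal/mol: a gap of 0.2 kcal/mol, inside the margin. B3LYP-D3(BJ)/def2-SVP puts this step's electronic barrier too low: on the same geometries ωB97M-V/def2-TZVP gives 42.9 kcal/mol.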